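Take the reaction as drawn and read off the groups on its reacting atoms: `C/[N:5]=[C:9](\C)[O:4][C:6](=O)c1cccc(C#N)c1>>C[N:5]([C:9](C)=[O:4])[C:6](=O)c1cccc(C#N)c1`. As drawn, from left to right, this step is a Mumm rearrangement.

What do you have on the left? The reactant is `C/[N:5]=[C:9](\C)[O:4][C:6](=O)c1cccc(C#N)c1`, and you can walk along it from one end. Start at C9. It bears a methyl group, a double bond to N5 and a single bond to O4. N5 carries a methyl group of its own and has C9 as its other neighbour. O4 links C9 to C6, and C6 is a carbonyl carbon: it bears a doubly bonded oxygen and a benzene ring. That ring has a cyano group in the meta position relative to C6.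

Which atoms take part? Four of them: N5, O4, C6 and C9. Count the atoms on both sides and you find the same set, so the reactant and the product are isomers.

Which bonds change? Between N5 and C6 there is no bond on the left, and N5-C6 forms. O4-C6 breaks, and C6 has exchanged O4 for N5 as its partner. At C9, two bonds change their order: C9-O4 rises to a double bond, and C9-N5 drops to a single bond. The carbonyl oxygen on C6, the benzene ring and the cyano group stay as drawn.

And what is new on the right, in `C[C:9](=[O:4])[N:5](C)[C:6](=O)c1cccc(C#N)c1`? N5 now bears three carbons: its methyl group, C9 and C6. O4 is now a carbonyl oxygen on C9, and with its methyl group C9 forms an acetyl group on N5.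

Gas phase, electronic energies, barriers from the reactant at its lowest located minimum; the geometries come from B3LYP-D3(BJ)/def2-SVP. 21.5 kcal/mol at B3LYP/def2-SVP, 20.3 kcal/mol at B3LYP-D3(BJ)/def2-SVP: this step's barrier moves by -1.2 kcal/mol between the two. Over 96 steps of the class, computed alike, that change has a median of -0.9 kcal/mol; its middle eight tenths run from -1.9 kcal/mol to +0.3 kcal/mol: this step lies inside that span. In eight of ten or more of these steps the class's median, added to the barrier at B3LYP/def2-SVP, gave the barrier at B3LYP-D3(BJ)/def2-SVP to within 1.2 kcal/mol: on a next step of the class computed alike allow for that much. For this step too the sum came within the allowance: 20.6 kcal/mol, 0.3 kcal/mol from its barrier at B3LYP-D3(BJ)/def2-SVP; taken as it is, the barrier at B3LYP/def2-SVP misses that at B3LYP-D3(BJ)/def2-SVP by 1.2 kcal/mol; this step is itself among the 96 steps counted.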